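How far have the two new bonds come when this step crosses its saddle point, and what does the crossing cost?

The reaction as drawn: `c1csc([C:3]#[N+:2][O-:6])c1.C[C:8]1=[CH:5]C1>>C[C@@:8]12C[C@@H:5]1[O:6][N:2]=[C:3]2c1cccs1`.

The step drawn here, read from left to right, is a 1,3-dipolar cycloaddition of a nitrile oxide to an alkene.

Partner A is `[O-:6][N+:2]#[C:3]c1cccs1`, which bears N2, C3 and O6, and partner B is `C[C:8]1=[CH:5]C1`, which bears C5 and C8.

Start with what the drawing gives. In partner A, C3 carries the thiophene ring and is triple-bonded to N2, and N2 holds O6, with a formal plus charge on N2 and a formal minus charge on O6. Partner B is a three-membered ring: C8 and C5 share the double bond, C8 bears the methyl group, C5 bears one hydrogen, and a methylene closes the ring. Two bonds form, C3-C8 and O6-C5, and a new ring of five atoms closes through C3, N2, O6, C5 and C8. C8-C5 drops to a single bond, and C3-N2 ends up double. The three-membered ring survives in the product.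

Open questions for the saddle point: how long are the new bonds, and which of them has come further? The optimised structure has C3-C8 at 2.31 Å and O6-C5 at 2.33 Å at the transition state. The product has C3-C8 measuring 1.50 Å at the product end of the path and O6-C5 measuring 1.41 Å.

Now for progress, noting that the bond orders are of Wiberg's kind, in the IAO basis and the charges are IAO charges. Here C3-C8 has made 22% of its change in bond order at the transition state, and O6-C5 has made 20% of its change in bond order. At the transition state, C3-C8 and O6-C5 are about equally far along. This is an early transition state, and the path has a single stage.

Next, energies: unless the sentence names something else, read every energy as electronic energy at B3LYP-D3(BJ)/def2-SVP in the gas phase and every barrier as measured from the complex of the two partners.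

Which partner gives electrons? On the orbitals, the gap from the HOMO of partner A to the LUMO of partner B, 6.8 eV, is larger than the gap from the HOMO of partner B to the LUMO of partner A, 4.8 eV. Partner A carries a net charge of -0.01 e on partner A at the transition state, and partner B carries a net charge of 0.01 e on partner B at the transition state.

What does bending each partner into shape cost? Here the electronic distortion energy of partner A at B3LYP-D3(BJ)/def2-SVP in the gas phase, 14.9 kcal/mol, is larger than that of partner B, 5.6 kcal/mol.

How high is the crossing? The calculation has a 13.6 kcal/mol barrier above the complex of the two partners, in electronic energy at B3LYP-D3(BJ)/def2-SVP in the gas phase.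

Where does the step end? It closes with a reaction energy of -59.5 kcal/mol between the minima at the two ends of the path, in electronic energy at B3LYP-D3(BJ)/def2-SVP in the gas phase. On the same geometries the more reliable ωB97M-V/def2-TZVP gives this step a reaction energy of -68.7 kcal/mol.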